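Exam question: how high is the barrier of the step `C[N:7]=[C:4]=[N:8]c1ccccn1.[O:1]=[CH:2][OH:3]>>C/[N:7]=[C:4](/[NH:8]c1ccccn1)[O:1][CH:2]=[O:3]`, and how far does that number depend on the way it is computed?

Two bonds have to be made and one broken: N8-H3 forms, C4-O1 forms, and O3-H3 breaks. H3 leaves O3 of the acid and ends on N8, the nitrogen that carries the pyridine ring. O1, the carbonyl oxygen of the acid, ends on C4, the central carbon of the carbodiimide. The drawing changes inside the acid as well: O1-C2 drops to a single bond and C2-O3 rises to a double bond, so the two oxygens trade roles. At the central carbon, N8-C4 drops to a single bond, and N7 keeps its methyl group.

The step drawn here, read from left to right, is an addition of a carboxylic acid to a carbodiimide over a ring of six, giving the O-acylisourea.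

Three questions are open. How high does the saddle point stand above the complex of the two partners? How far does that height move with the level of theory and with the medium? And where does the step end?

A single number needs a convention. Unless the sentence names something else, read every energy as electronic energy at ωB97M-V/def2-TZVP on geometries from B3LYP-D3(BJ)/def2-SVP in the gas phase and every barrier as measured from the complex of the two partners. The step has to pass a 17.9 kcal/mol barrier in electronic energy above the complex of the two partners at ωB97M-V/def2-TZVP//B3LYP-D3(BJ)/def2-SVP in the gas phase.

Now the level of theory. The geometries stay fixed, and the electronic energy is evaluated anew on them. The barrier in electronic energy above the complex of the two partners in the gas phase, always with the saddle point and the minima on both sides as optimised at B3LYP-D3(BJ)/def2-SVP, comes to 16.2 kcal/mol at B3LYP-D3(BJ)/def2-SVP, 16.9 kcal/mol at B3LYP/6-31G(d), 16.2 kcal/mol at PBE0-D3(BJ)/def2-TZVP, 18.9 kcal/mol at ωB97X-D/6-311+G(d,p) and 17.9 kcal/mol at ωB97M-V/def2-TZVP. Each of three of these values can be held against the value at the level of the geometry itself. Taking these comparisons in turn, from B3LYP-D3(BJ)/def2-SVP to B3LYP/6-31G(d)//B3LYP-D3(BJ)/def2-SVP the barrier, counted from the complex of the two partners, moves by 0.7 kcal/mol: the two values count as about the same; both barriers are in electronic energy in the gas phase. Next, from B3LYP-D3(BJ)/def2-SVP to PBE0-D3(BJ)/def2-TZVP//B3LYP-D3(BJ)/def2-SVP the barrier, counted from the complex of the two partners, moves by 0.0 kcal/mol: the two values count as about the same; both barriers are in electronic energy in the gas phase. In the third comparison, from B3LYP-D3(BJ)/def2-SVP to ωB97X-D/6-311+G(d,p)//B3LYP-D3(BJ)/def2-SVP the barrier, counted from the complex of the two partners, rises by 2.7 kcal/mol; both barriers are in electronic energy in the gas phase.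

The medium comes last, with two solvents. For the first solvent, the barrier, counted from the complex of the two partners, falls by 1.2 kcal/mol on the way from the gas phase into a conductor-like polarizable continuum model of acetonitrile, at B3LYP-D3(BJ)/def2-SVP, in electronic energy. Again for that solvent, the barrier, counted from the complex of the two partners, moves by 0.5 kcal/mol on the way from the gas phase into the SMD (solvation model based on density) continuum model of acetonitrile, at B3LYP-D3(BJ)/def2-SVP, in electronic energy: the two values count as about the same. Turning to the second solvent, the barrier, counted from the complex of the two partners, moves by 0.7 kcal/mol on the way from the gas phase into a conductor-like polarizable continuum model of toluene, at B3LYP-D3(BJ)/def2-SVP, in electronic energy: the two values count as about the same. Again for that solvent, the barrier, counted from the complex of the two partners, moves by 0.1 kcal/mol on the way from the gas phase into the SMD (solvation model based on density) continuum model of toluene, at B3LYP-D3(BJ)/def2-SVP, in electronic energy: the two values count as about the same.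

Where does the step lead? The path closes with a reaction energy that comes to 1.3 kcal/mol in electronic energy between the minima at the two ends of the path at B3LYP-D3(BJ)/def2-SVP in the gas phase. It also has a reaction energy that comes to -0.2 kcal/mol in electronic energy between the minima at the two ends of the path at ωB97M-V/def2-TZVP//B3LYP-D3(BJ)/def2-SVP in the gas phase.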